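`Br[C:5]#[N+:2][O-:3].COC(=O)[C:7]#[N:9]`

The drawing of the step puts a bromine atom on C5 and a methyl ester group on C7: `Br[C:5]#[N+:2][O-:3].COC(=O)[C:7]#[N:9]>>COC(=O)[c:7]1[o:3][n:2][c:5](Br)[n:9]1`. As drawn, from left to right, this step is a 1,3-dipolar cycloaddition of a nitrile oxide to a nitrile.

What is each molecule? On the left stands the nitrile oxide, a chain of C5, N2 and O3, with a triple bond at C5-N2, a positive formal charge on N2 and a negative formal charge on O3. Beside it stands methyl cyanoformate, whose cyano group consists of C7 and N9, joined by a triple bond. On the right stands one neutral molecule, built on an oxadiazole ring of five atoms in the order C7, O3, N2, C5, N9.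

Which bonds are new, and which are gone? Two bonds are new: C5-N9 joins the carbon of the nitrile oxide to the nitrogen of the cyano group, and O3-C7 joins the oxygen of the nitrile oxide to the carbon of the cyano group. Gone are the triple bonds C5-N2 and N9-C7: each drops to a double bond of the ring. The formal charges on N2 and O3 are gone too.

Where do the groups stand in the new ring? The bromine-bearing C5 lies between the ring nitrogens N2 and N9, and the ester-bearing C7 lies between N9 and O3.

The geometries come from B3LYP-D3(BJ)/def2-SVP and stay the same at both levels; all energies are electronic energies in the gas phase; each reaction energy is taken between the separate, relaxed molecules of the two sides.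

This step's reaction energy reads -63.0 kcal/mol at M06-2X/def2-TZVP and -66.8 kcal/mol at ωB97M-V/def2-TZVP; that is a shift of -3.8 kcal/mol.

Among the 66 steps counted for this class, the median shift is -3.9 kcal/mol and eight of ten fall between -4.5 kcal/mol and -2.7 kcal/mol; this step, one of those counted, lies inside that span.

Given a further step of the class, the estimate of the reaction energy at ωB97M-V/def2-TZVP is the value at M06-2X/def2-TZVP less 3.9 kcal/mol, with a margin of 1.2 kcal/mol, that span's farthest reach from its median; the margin is on the shift between the two levels alone, not on how accurate either level is.

On this step: -63.0 kcal/mol less 3.9 kcal/mol gives -66.9 kcal/mol; the value computed at ωB97M-V/def2-TZVP is -66.8 kcal/mol; the two values lie 0.1 kcal/mol apart, inside the margin.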